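One bond has to be made and one has to be broken in `CC(C)(C)/[CH:5]=[CH:7]/[CH2:9][N:6]=[N+:8]=[N-:1]>>CC(C)(C)[C@@H:5]([CH:7]=[CH2:9])[N:1]=[N+:8]=[N-:6]`: N1-C5 forms and N6-C9 breaks. The step drawn here, read from left to right, is a [3,3]-sigmatropic shift of an allylic azide (Winstein rearrangement).

Start from the left-hand structure. The chain runs from the tert-butyl group through C5 and C7 to the methylene carbon C9, and C9 carries the azide through N6. C5 and C7 share the double bond, and each of them carries one hydrogen. In the azide, N8 is the middle nitrogen with the formal plus charge, and N1 is the outer nitrogen with the formal minus charge. N1 and C5 are unbonded in this drawing, and they are the pair that has to end up bonded.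

Now the right-hand structure. C5 keeps the tert-butyl group and its hydrogen and also carries the azide, bound through N1. C9 is now a methylene end. C9-C7 rises to a double bond and C7-C5 drops to a single bond. N6 is now the outer nitrogen with the formal minus charge, and N8 is still the middle one. C5 carries four different groups on the right, so the product has a stereocentre there that the left-hand structure lacks. The atoms are the same on both sides: the azide has moved from one end of the three-carbon unit to the other, and the double bond has moved with it.

Some terms for the numbers: unless something else is named, an energy here is an electronic energy at B3LYP-D3(BJ)/def2-SVP in the gas phase, and a barrier is counted from the minimum at the reactant end of the path. The bond orders are of Wiberg's kind, in the IAO basis.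

Watch N1 against C5 and N6 against C9: 3% into the stretch of the path in which the bonds change, the electronic energy at B3LYP-D3(BJ)/def2-SVP in the gas phase stands at 9.3 kcal/mol above the minimum at the reactant end of the path; N1-C5 is 2.65 Å long (bond order 0.04), N6-C9 is 1.54 Å long (0.87).

Where does the transition state lie? The transition state comes at 51% of the stretch of the path in which the bonds change. How far has the change in bond order gone there? The two forming and breaking bonds have made 50% of their change in bond order at the transition state, on average: by that measure (under 40% early, over 60% late) it is central; where it lies on the way, in per cent of the stretch, is another measure.

How high is the barrier? The calculation gives a barrier in electronic energy above the minimum at the reactant end of the path at B3LYP-D3(BJ)/def2-SVP in the gas phase that comes to 23.5 kcal/mol. Beside it stands a barrier in electronic energy above the minimum at the reactant end of the path at ωB97M-V/def2-TZVP//B3LYP-D3(BJ)/def2-SVP in the gas phase that comes to 26.3 kcal/mol. The path runs in one stage.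

Back to N1 and C5, and to N6 and C9: 51% into the stretch of the path in which the bonds change, the electronic energy at B3LYP-D3(BJ)/def2-SVP in the gas phase stands at 23.5 kcal/mol above the minimum at the reactant end of the path; N1-C5 is 2.14 Å long (bond order 0.34), N6-C9 is 2.13 Å long (0.34). At 51% of that stretch the path is not yet at its end: the energy there lies 23.5 kcal/mol above the minimum at the product end of the path. In the calculation the step has a 0.0 kcal/mol reaction energy in electronic energy between the minima at the two ends of the path at B3LYP-D3(BJ)/def2-SVP in the gas phase.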